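`CC(=O)/[CH:9]=[N+:4](/C)[O-:8].C/[CH:3]=[CH:2]\CC#N`

Bonds to make: C9-C3 forms and O8-C2 forms. That is two new bonds, and no bond breaks in the drawing. C9-N4 drops to a single bond, and C3-C2 drops to a single bond. The reaction as drawn: `CC(=O)/[CH:9]=[N+:4](/C)[O-:8].C/[CH:3]=[CH:2]\CC#N>>CC(=O)[C@H:9]1[N:4](C)[O:8][C@@H:2](CC#N)[C@H:3]1C`. As drawn, from left to right, this step is a 1,3-dipolar cycloaddition of a nitrone to an alkene.

Reading the left side: in `CC(=O)/[CH:9]=[N+:4](/C)[O-:8]`, C9 carries an acetyl group and a hydrogen and is joined by a double bond to N4. N4 has a methyl group and a formal positive charge, and O8, bonded to N4, has a formal negative charge. In `C/[CH:3]=[CH:2]\CC#N`, C3 and C2 are joined by the double bond; C3 has a methyl group and C2 a methylene that leads on to the cyano group. On the right, the ring runs C9, N4, O8, C2, C3 and back to C9, five atoms in all, and every substituent stays on the atom that carried it on the left.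

Note to self on conventions: energies are given in electronic energy at B3LYP-D3(BJ)/def2-SVP in the gas phase and a barrier is counted from the complex of the two partners, unless something else is named. For the bonds, by bond order is meant the Wiberg bond order in the IAO basis. The transition state in this calculation is the exo one, with methyl as the reference group on the alkene, and has the acetyl carbonyl group s-trans to the C9-N4 double bond; its reacting atoms form a ring of five atoms.

Start with the atom pairs C9 with C3 and O8 with C2. 49% of the way along the stretch of the path in which the bonds change, the electronic energy at B3LYP-D3(BJ)/def2-SVP in the gas phase lies 16.0 kcal/mol above the complex of the two partners; C9-C3 measures 2.27 Å (bond order 0.32), O8-C2 measures 2.08 Å (0.33). Where does the transition state lie on this stretch? 53% of the stretch of the path in which the bonds change lies before the transition state. How high does it stand? The calculation finds a barrier of 16.2 kcal/mol at B3LYP-D3(BJ)/def2-SVP in the gas phase, in electronic energy, above the complex of the two partners. Alongside it stands a barrier of 18.8 kcal/mol at ωB97M-V/def2-TZVP//B3LYP-D3(BJ)/def2-SVP in the gas phase, in electronic energy, above the complex of the two partners.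

The path has a single stage. Do O8-C2 and C9-C3 change together or one after the other? Along the path O8-C2 and C9-C3 change together. Which of the two new bonds has come further at the transition state? O8-C2 and C9-C3 are about equally far along at the transition state. How far have the bond changes come there? Judged by how far the bond changes have come, the transition state is early. For each bond on its own, C9-C3 is half changed at 60% of the stretch of the path in which the bonds change, and O8-C2 is half changed at 60% of that stretch.

Now the same pairs once more, C9 with C3 and O8 with C2. 96% of the way along the stretch of the path in which the bonds change, the electronic energy at B3LYP-D3(BJ)/def2-SVP in the gas phase lies 10.4 kcal/mol below the complex of the two partners; C9-C3 measures 1.69 Å (bond order 0.88), O8-C2 measures 1.57 Å (0.86). From the point at 96% of that stretch the energy has 8.8 kcal/mol yet to fall to the minimum at the product end of the path. The step as a whole comes to a -19.2 kcal/mol reaction energy at B3LYP-D3(BJ)/def2-SVP in the gas phase, in electronic energy, between the minima at the two ends of the path.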